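The forecaster thought of this pair as a thermal cycloaddition that should close a four-membered lactone ring. Let us put the two molecules on the board. Partner A is `C[C:1](C)=[C:7]=O`, which bears C1 and C7, and partner B is `CC(C)[CH:3]=[O:8]`, which bears C3 and O8. C1 carries two methyl groups and stands doubly bonded to C7, which keeps its own oxygen. C3 carries an isopropyl group and one hydrogen, and it stands doubly bonded to O8. C1-C3 and C7-O8 form, and C1-C7 and C3-O8 each drop to a single bond.

Now we walk through the reasoning, slowly, from these drawings alone. The forecaster reasoned that C7 would be the electrophilic centre. It reasoned that O8 would be the best nucleophile present. The forecaster expected C7-O8 to lead for that reason, well on the way to a single bond at the saddle point. It thought that C1 would still stand at a long contact from C3 there. The forecaster argued that the two methyl groups on C1 would make that carbon a better nucleophile and so help the lagging bond. It argued that the same methyl groups would get in the way of the approaching aldehyde carbon at an appreciable cost. The forecaster reasoned that the isopropyl group on C3 would make that carbon slightly less electrophilic, and that this should retard the closure of C1-C3. The forecaster reasoned that no catalyst would be there to polarize either carbonyl. It expected poor stabilization for the charge separation of so uneven a saddle point, and it reasoned that the barrier should carry that cost. The forecaster pictured one bond largely formed and the other hardly begun, and it judged the saddle point central overall.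

Now we go to the calculation, and we take the questions one at a time. The path runs in one stage. The closed ring gives us a yardstick for the two new bonds, with a C7-O8 distance of 1.36 Å at the product end of the path and a C1-C3 distance of 1.56 Å. The optimised saddle point has a C7-O8 distance of 1.82 Å at the transition state. The forecast of 1.85 Å for C7-O8 came out 0.03 Å too long, which counts as a hit. The other new bond comes in with a C1-C3 distance of 2.37 Å. The forecast of 2.25 Å for C1-C3 came out 0.12 Å too short, which counts as a hit.

Let us also write the frontier levels on the board, with the HOMO of partner A at -5.9 eV at B3LYP-D3(BJ)/def2-SVP and the LUMO of partner B at -0.7 eV at B3LYP-D3(BJ)/def2-SVP, and beside them the HOMO of partner B at -6.9 eV at B3LYP-D3(BJ)/def2-SVP and the LUMO of partner A at -0.8 eV at B3LYP-D3(BJ)/def2-SVP. The gap from the HOMO of partner A to the LUMO of partner B at B3LYP-D3(BJ)/def2-SVP, 5.2 eV, is smaller than the gap from the HOMO of partner B to the LUMO of partner A at B3LYP-D3(BJ)/def2-SVP, 6.1 eV.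

We need energies next. What follows is free energy (harmonic, 1 atm) at ωB97M-V/def2-TZVP on geometries from B3LYP-D3(BJ)/def2-SVP in the gas phase wherever nothing else is named, with each barrier counted from the complex of the two partners. What does it cost to bring the two molecules into the shape of the saddle point? On that price, the electronic distortion energy of partner B at B3LYP-D3(BJ)/def2-SVP in the gas phase, 7.6 kcal/mol, is smaller than that of partner A, 22.4 kcal/mol. Between the two distorted molecules the calculation finds an electronic interaction energy of -8.4 kcal/mol between the two distorted partners at the transition state at B3LYP-D3(BJ)/def2-SVP in the gas phase. How high is the saddle point, then? The raw climb comes out as a barrier of 21.7 kcal/mol in electronic energy above the separated molecules at B3LYP-D3(BJ)/def2-SVP in the gas phase. The number we came for is a barrier of 32.9 kcal/mol in free energy (harmonic, 1 atm) above the complex of the two partners at ωB97M-V/def2-TZVP//B3LYP-D3(BJ)/def2-SVP in the gas phase. The blind forecast of 33.0 kcal/mol for the barrier in free energy (harmonic, 1 atm) above the complex of the two partners at ωB97M-V/def2-TZVP//B3LYP-D3(BJ)/def2-SVP in the gas phase came out 0.1 kcal/mol too high, which counts as a hit. Beyond the saddle point stands a reaction energy of -24.2 kcal/mol in free energy (harmonic, 1 atm) between the minima at the two ends of the path at ωB97M-V/def2-TZVP//B3LYP-D3(BJ)/def2-SVP in the gas phase.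

One question remains on the board: how far have the bonds come at that moment? We settle our terms for it. Charges are IAO charges and bond orders are Wiberg bond orders in the IAO basis, at B3LYP-D3(BJ)/def2-SVP. The two bonds that start out double show C1-C7 with a bond order of 1.35 at the transition state and C3-O8 with a bond order of 1.41. Of the two new bonds, the bond order of C7-O8 at the transition state, 0.42, is larger than that of C1-C3, 0.28. Measured against the closed ring, C1-C3 has covered 30% of the way to its product bond order at the transition state, and C7-O8 has covered 39% of the way to its product bond order. On average the two forming bonds stand at 34% of their change in bond order. The blind forecast that the transition state would be central does not hold: the transition state is early.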